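Which bonds does the step between nitrous oxide and the alkene make and change, and what margin belongs on a further step of its class? As drawn, `[N-:2]=[N+:5]=[O:7].COC(=O)O[CH:4]=[CH2:8]>>COC(=O)O[C@@H:4]1[O:7][N:5]=[N:2][CH2:8]1` has a methyl carbonate group bound through its single-bonded oxygen to C4, one hydrogen also on C4, and two hydrogens on C8, the methylene end of the alkene. The step drawn here, read from left to right, is a 1,3-dipolar cycloaddition of nitrous oxide to an alkene.

On the left stand two molecules. Nitrous oxide is a chain of three atoms, with a formal negative charge on the terminal N2, a formal positive charge on the central N5, and O7 at the other end. The alkene is methyl vinyl carbonate, with C4 and C8 as its two alkene carbons. On the right stands one molecule, a neutral ring of five atoms that runs from C4 through O7, N5, N2 and C8 back to C4. O7-C4 is a new bond, joining the oxygen end of nitrous oxide to the carbon that bears the carbonate. N2-C8 is the other new bond, joining the terminal nitrogen to the methylene end. C4-C8 drops to a single bond, and O7-N5 drops to a single bond. C4 in the product carries two oxygens, the ring atom O7 and the carbonate oxygen, and is drawn as a stereocentre.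

A reaction energy is the difference between the separate, relaxed molecules of the two sides; only the level of the energy changes: the geometries are those of B3LYP-D3(BJ)/def2-SVP; electronic energies in the gas phase are used throughout. From B3LYP-D3(BJ)/def2-SVP to ωB97M-V/def2-TZVP this step's reaction energy goes from -10.9 kcal/mol to -16.3 kcal/mol: a shift of -5.4 kcal/mol. Over 152 counted steps of this class, the shift has its median at -5.0 kcal/mol; -6.2 kcal/mol to -3.9 kcal/mol holds eight of ten; among those counted, this step lies inside that span. For a further step in this class, its reaction energy at B3LYP-D3(BJ)/def2-SVP less 5.0 kcal/mol stands for the one at ωB97M-V/def2-TZVP, with a margin of 1.2 kcal/mol, that span's farthest reach from its median; the margin tells how well the one level can stand in for the other in this class, not how accurate either is. This step by the rule: -10.9 kcal/mol less 5.0 kcal/mol comes to -15.9 kcal/mol; the calculation at ωB97M-V/def2-TZVP has -16.3 kcal/mol, 0.4 kcal/mol away, inside the margin.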